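In `O=Cc1cccc([C:7]#[N+:2][S-:5])c1.Cl[C:6]#[CH:1]>>O=Cc1cccc(-[c:7]2[n:2][s:5][c:6](Cl)[cH:1]2)c1`, C7-C1 and S5-C6 are the bonds to be made, and the triple bonds C7-N2 and C1-C6 are the ones to be given up. As drawn, from left to right, this step is a 1,3-dipolar cycloaddition of a nitrile sulfide to an alkyne. The left side holds two molecules. One is the nitrile sulfide: C7 is triply bonded to N2, and N2, with a formal positive charge, is bonded to S5, which has a formal negative charge. C7 is attached to a benzene ring that has a formyl group in the meta position. The other molecule is chloroacetylene, with a hydrogen on C1 and a chlorine on C6. The right side holds one neutral molecule, with a five-membered ring of three carbons, one nitrogen and one sulfur. C7-C1 joins the nitrile carbon to the hydrogen-bearing alkyne carbon, and S5-C6 joins the sulfur to the chlorine-bearing alkyne carbon. C7-N2 and C1-C6 both stand in the new ring as ring bonds. C7 has the formylphenyl group as its substituent, C6 has the chlorine, and C1 has the hydrogen. Each reaction energy is taken between the separate, relaxed molecules of the two sides; all energies are electronic energies in the gas phase; only the level of the energy changes: the geometries are those of B3LYP-D3(BJ)/def2-SVP. This step's reaction energy reads -85.1 kcal/mol at M06-2X/def2-TZVP and -92.3 kcal/mol at ωB97M-V/def2-TZVP; the shift is -7.2 kcal/mol. For this class (396 counted steps), the shift has a median of -6.8 kcal/mol, eight of ten from -7.8 kcal/mol to -5.9 kcal/mol; this step is among those counted and lies inside that span. With a further step of this class in hand, the class's rule gives its reaction energy at ωB97M-V/def2-TZVP as the one at M06-2X/def2-TZVP less 6.8 kcal/mol, allowing 1.0 kcal/mol, that span's farthest reach from its median; what the margin covers is the shift's spread among the counted steps, not the error of either level. Applied to this step, the rule turns -85.1 kcal/mol into -91.9 kcal/mol (less 6.8 kcal/mol); the value computed at ωB97M-V/def2-TZVP is -92.3 kcal/mol; 0.4 kcal/mol apart, inside the margin.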